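`N(C1CCCCC1)C(=O)[C@H:4]([N:2]([C:5](=[O:3])[c:7]1ccnc[cH:1]1)[c:6]1cccc(C)c1C)c1ccncc1`

Look first at the rings. A benzene ring carrying two adjacent methyl groups is joined through C6 to the nitrogen N2. That same nitrogen holds C4, a carbon that bears a pyridine ring and a carbonyl group, and the amide nitrogen of that carbonyl leads to a cyclohexane ring. N2 also holds the carbonyl carbon C5, which carries O3 and reaches a second pyridine ring through C7. Here is the molecule: `N(C1CCCCC1)C(=O)[C@H:4]([N:2]([C:5](=[O:3])[c:7]1ccnc[cH:1]1)[c:6]1cccc(C)c1C)c1ccncc1`

What kind of step are you looking at? No bond forms or breaks: this is a rotation around the carbon-nitrogen bond of an N-aryl amide. The moving part is C5-N2, the bond between the carbonyl carbon and N2. The energies and coordinates were produced by OrbMol v2 (a neural network potential).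

A forecaster saw a note on the starting form, the drawing and the kind of step, and no number. The forecaster took C5-N2 for an amide bond and reasoned that the barrier came mainly from losing the donation of the nitrogen lone pair into the carbonyl. That donation looked weakened: N2 also shared its lone pair with the aryl ring, though the ortho methyl twisted that ring out of plane and limited this, and the two bulky groups on N2 raised the planar ground state more than the twisted saddle. The electron-poor acyl pyridine ring tightened the amide somewhat, the forecaster judged, but it could not offset the crowding, and the barrier was put below that of a simple dialkyl amide. At the start the aryl ring beside O3 seemed to repel the oxygen lone pairs with its pi cloud, while C4 pressed against the pyridine ring on C7. At the end the forecaster pictured the aryl ring face-to-face with the acyl ring, as tertiary anilides favour, and C4 beside O3, with the neighbouring amide hydrogen reaching O3 in a hydrogen-bonded ring, especially valuable in the gas phase, and judged the end the lower form. At the saddle, the reasoning ran, conjugation was gone, the nitrogen pyramidalised and the axis stretched.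

Now the calculation. Counting starts at the first minimum, in gas-phase electronic energy. The path from the starting form crosses a saddle point 17.7 kcal/mol above the start. The path started from a single starting conformer. How did the forecast do on that climb? The forecast of 13.0 kcal/mol for the barrier was 4.7 kcal/mol too low. And the two ends? The end lies 2.8 kcal/mol below the start, which leaves a return barrier of 20.5 kcal/mol. For the end minus the start the guess stood at -3.0 kcal/mol, 0.2 kcal/mol too low. OrbMol v2 was built to copy ωB97M-V/def2-TZVPD.

What does the motion look like? Keep your eye on the groups held by N2. C6 and C4 trade places: C6 is on the side of O3 in the starting form, C4 in the final form. The torsion O3-C5-N2-C4 goes from about 170° through 85° at the top of the barrier to about 5°, and the dihedral angle O3-C5-N2-C6 goes from about -5° in the starting form to -76° at the top of the barrier and to about -160° in the final form. At the top of the barrier both groups on N2 lean toward O3, one on each face of the carbonyl plane. Does the axis stretch? C5-N2 goes from 1.37 Å in the starting form to 1.43 Å at the top of the barrier and to 1.37 Å in the final form. The guess of 1.44 Å for the axis at the saddle point came out 0.01 Å too long. And the nitrogen? The total of the bond angles around N2 goes from 360° in the starting form to about 355° at the top of the barrier and to 358° in the final form. Just one of the two ways over the top was calculated. Now turn to the acyl side. The group joined through C5-C7 turns as well, and the twist about C5-C7 (zero when flat) moves from about 65° through about 0° at the top of the barrier to about 50°. C5-C7 stays at 1.50 Å throughout.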